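A forecaster working blind could see the drawn structures of the two reacting molecules, the bonds that change, the level of theory, the medium and what was asked; it could see no computed energy, length, bond order or charge. The reaction as drawn is `[Cl:9][C:2][Cl:1].CCOC(=O)[C:4]#[C:6]CC>>CCOC(=O)[C:4]1=[C:6](CC)[C@:2]1([Cl:9])[Cl:1]`. The step drawn here, read from left to right, is an addition of a singlet carbene to an alkyne (a cyclopropene forms). Partner A is `[Cl:9][C:2][Cl:1]`, which bears Cl1, C2 and Cl9, and partner B is `CC[C:6]#[C:4]C(=O)OCC`, which bears C4 and C6. In partner A, C2 carries Cl1 and Cl9 as its two neighbours. In partner B, C4 and C6 are joined by a triple bond; C4 carries the ester group and C6 carries an ethyl group. The bonds that form are C2-C6 and C2-C4. The product holds a three-membered ring. Its ring atoms are C2, C4 and C6, the link between C4 and C6 is drawn as a double bond, and both chlorines stay on C2.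

From these structures the forecaster pictured the carbene as the electrophilic partner. It reasoned that the ester group on C4 would drain electron density from the triple bond and, mistakenly, that this would leave C4 the poorer site for an electrophile; the ester in fact makes the far carbon, C6, the electron-poor end. The forecaster argued that the ethyl group on C6 would push density toward the alkyne and, again mistakenly, that this would make C6 the richer end, which in this alkyne is C4. On those premises the carbene was thought to be drawn toward C6, so the C2-C6 distance at the transition state should be clearly the shorter of the two forming distances. An alkyne was thought to be a less willing partner than an alkene. The ester group should make this alkyne less willing still toward an electrophile. The forecaster expected a barrier above the values of electron-rich alkenes. It reasoned that a free energy counted from a loosely bound complex would carry a further cost as the pair tightened. The forecaster expected a strongly exothermic step. This step should therefore reach an early transition state, with both forming bonds still distant from their ring lengths.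

The calculation locates a saddle point with a single imaginary frequency of 258i cm-1, and the path runs in one stage. The geometry of the two forming bonds comes next. The optimised structure has C2-C6 measuring 2.23 Å at the transition state. The forecast of 2.25 Å for C2-C6 turned out 0.02 Å too long, which counts as a hit. The other forming bond appears with C2-C4 measuring 2.59 Å. The forecast of 2.65 Å for C2-C4 turned out 0.06 Å too long, which counts as a hit. In the imaginary mode, C2-C6 makes up 79% of the stretching of the two forming bonds in the imaginary mode, and C2-C4 makes up 21% of the stretching of the two forming bonds in the imaginary mode. The ring at the close of the path shows C2-C6 measuring 1.47 Å at the product end of the path and C2-C4 measuring 1.46 Å.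

For the electronic side of these changes, charges are IAO charges and bond orders are Wiberg bond orders in the IAO basis. The saddle point carries a C2-C6 bond order of 0.23 at the transition state and a C2-C4 bond order of 0.20. The bonds that the partners bring along stand at a C6-C4 bond order of 2.49, a Cl9-C2 bond order of 1.22 and a C2-Cl1 bond order of 1.23. Turning to progress, C2-C6 stands at 22% of its change in bond order, and C2-C4 stands at 17% of its change in bond order. On average the two forming bonds stand at 19% of their change in bond order, with a synchronicity of 0.88 at the transition state. At the transition state, C2-C6 and C2-C4 are about equally far along. The blind forecast that the transition state would be early holds: the transition state is early.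

Electrons have begun to pass between the two molecules: partner B has given up 0.10 e of charge at the transition state, and partner A has taken up 0.10 e of charge at the transition state.

The energies remain. For them, here the level is B3LYP-D3(BJ)/def2-SVP in the gas phase, energies are told in free energy (harmonic, 1 atm) and a barrier is measured from the complex of the two partners, save where something else is named. The frontier orbitals involved are the HOMO of partner B at -7.3 eV and the LUMO of partner A at -3.4 eV. Set against the opposite pairing, the gap from the HOMO of partner B to the LUMO of partner A, 4.0 eV, is smaller than the gap from the HOMO of partner A to the LUMO of partner B, 6.1 eV. Reaching the geometry of the saddle point has a cost, and the electronic distortion energy of partner B at B3LYP-D3(BJ)/def2-SVP in the gas phase, 3.2 kcal/mol, is larger than that of partner A, 0.1 kcal/mol. Against that cost stands an electronic interaction energy of -9.4 kcal/mol between the two distorted partners at the transition state at B3LYP-D3(BJ)/def2-SVP in the gas phase. Between the ends of the path lies a -59.5 kcal/mol reaction energy between the minima at the two ends of the path, in free energy (harmonic, 1 atm) at B3LYP-D3(BJ)/def2-SVP in the gas phase. The climb to the saddle point comes out as a 4.2 kcal/mol barrier above the complex of the two partners, in free energy (harmonic, 1 atm) at B3LYP-D3(BJ)/def2-SVP in the gas phase. The blind forecast of 13.0 kcal/mol for the barrier in free energy (harmonic, 1 atm) above the complex of the two partners at B3LYP-D3(BJ)/def2-SVP in the gas phase turned out 8.8 kcal/mol too high.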